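Student: How high is the barrier for the step `FC(F)(F)O[CH2:7][C:3]([CH:9]=[N+:2]=[N-:4])=[O:8]>>[N:4]#[N:2].FC(F)(F)O[CH2:7][CH:9]=[C:3]=[O:8]`, and what does each level make of it?

Tutor: Begin with the bonds. C9-N2 breaks, and the two nitrogen atoms N2 and N4 leave as `N#N`. C7-C3 breaks as well, and C7-C9 forms: the methylene carbon C7, which carries the trifluoromethoxy group, gives up the carbonyl carbon C3 and ends on its neighbour C9. In the reactant `FC(F)(F)O[CH2:7][C:3]([CH:9]=[N+:2]=[N-:4])=[O:8]` the atom C3 holds three partners, namely C7, C9 and O8. In the product `FC(F)(F)O[CH2:7][CH:9]=[C:3]=[O:8]` it holds C9 and O8 alone, and C3-C9 rises to a double bond. All of this is drawn as a single step, with one saddle point between the reactant and the two products.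

What do we want to learn about that saddle point? How high does it lie above the reactant? And how does the answer depend on the level that is asked? The structures alone give no energy, which is where the calculation comes in. A word on conventions before any value: what follows is electronic energy at B3LYP-D3(BJ)/def2-SVP in the gas phase wherever nothing else is named, with each barrier counted from the reactant at its lowest located minimum. The saddle point and the minima were optimised at B3LYP-D3(BJ)/def2-SVP, and every other level is a single point on those structures.

At the geometry's own level the migration of C7 with departure of the nitrogen molecule has a barrier of 49.0 kcal/mol in electronic energy above the reactant at its lowest located minimum at B3LYP-D3(BJ)/def2-SVP in the gas phase. The products then stand at a reaction energy in electronic energy between the separate, relaxed molecules of the two sides at B3LYP-D3(BJ)/def2-SVP in the gas phase that comes to -23.4 kcal/mol.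

Now keep the basis set and change the rest of the level's name. The computed result is a barrier of 51.0 kcal/mol in electronic energy above the reactant at its lowest located minimum at ωB97X-D/def2-SVP//B3LYP-D3(BJ)/def2-SVP in the gas phase. As for the shift, set against B3LYP-D3(BJ)/def2-SVP, ωB97X-D/def2-SVP//B3LYP-D3(BJ)/def2-SVP raises the barrier, counted from the reactant at its lowest located minimum, by 2.1 kcal/mol, both in electronic energy in the gas phase. For the two sides of the equation this level yields a reaction energy in electronic energy between the separate, relaxed molecules of the two sides at ωB97X-D/def2-SVP//B3LYP-D3(BJ)/def2-SVP in the gas phase that comes to -25.8 kcal/mol.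

Next comes the other basis set. Here the saddle point has a barrier of 45.5 kcal/mol in electronic energy above the reactant at its lowest located minimum at ωB97X-D/def2-TZVP//B3LYP-D3(BJ)/def2-SVP in the gas phase. The two sides of the equation are joined by a reaction energy in electronic energy between the separate, relaxed molecules of the two sides at ωB97X-D/def2-TZVP//B3LYP-D3(BJ)/def2-SVP in the gas phase that comes to -31.3 kcal/mol. For the shift of this third value, set against B3LYP-D3(BJ)/def2-SVP, ωB97X-D/def2-TZVP//B3LYP-D3(BJ)/def2-SVP lowers the barrier, counted from the reactant at its lowest located minimum, by 3.5 kcal/mol, both in electronic energy in the gas phase.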